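How does the barrier of `C[SiH2:1][CH2:3]/[CH:2]=[CH:9]/c1ccc(F)cc1>>C[SiH2:1][C@H:9](c1ccc(F)cc1)[CH:2]=[CH2:3]` respond when the 4-fluorophenyl group on C9 is swapped for the tert-butyl group of `CC(C)(C)/[CH:9]=[CH:2]/[CH2:3][SiH2:1]C>>CC(C)(C)[C@@H:9]([SiH2:1]C)[CH:2]=[CH2:3]`?

Let us begin with the bonds and take it slowly. Si1-C9 forms and Si1-C3 breaks, in the same step. In the reactant, silicon carries a methyl group and two hydrogens and sits on C3, the methylene end of the chain, with the double bond between C2 and C9. In the product, silicon sits on C9. C2-C9 drops to a single bond and C3-C2 rises to a double bond, leaving C3 as the new methylene end.

Now look at what the swap touches. The group sits directly on C9, an atom that gains a bond to silicon. It stands two bonds away from C3, the atom that gives silicon up. One member carries a fluorine-bearing benzene ring there, and the other a carbon bearing three methyl groups. Everything else is identical in the two reactions.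

That leaves several things open. How high is the barrier in each member? At the transition state, does the bond at C9 respond to the swap, or the bond at C3? And what happens to the charges?

Take the barrier now. What follows is electronic energy at ωB97M-V/def2-TZVP on geometries from B3LYP-D3(BJ)/def2-SVP in the gas phase wherever nothing else is named, with each barrier counted from the reactant at its lowest located minimum. For the swap itself, going from the 4-fluorophenyl member to the tert-butyl member raises the barrier in electronic energy above the reactant at its lowest located minimum at ωB97M-V/def2-TZVP//B3LYP-D3(BJ)/def2-SVP in the gas phase by 1.9 kcal/mol, from 47.1 kcal/mol to 49.0 kcal/mol.

Next, look inside each transition state, one bond at a time. To read these structures, note that the charges are IAO charges and the bond orders are of Wiberg's kind, in the IAO basis, at B3LYP-D3(BJ)/def2-SVP.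

C9 carries the group, so begin there: how far has Si1-C9 come, and what charges sit on Si1 and C9? The two members are about the same in the share of its change in bond order that Si1-C9 has made, the charge on Si1 and the charge on C9, all at the transition state.

Now take the breaking bond, Si1-C3, at the other end of the chain. The share of its change in bond order that Si1-C3 has made at the transition state of the 4-fluorophenyl member, 79%, is larger than that at the transition state of the tert-butyl member, 73%.

In each member, how do the two bonds to silicon stand against each other? Si1-C3 is further along than Si1-C9 at the transition state of the 4-fluorophenyl member, and at the transition state of the tert-butyl member, Si1-C3 is further along than Si1-C9. Along the path, the transition state is central in both members.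

Where does the step end? The reaction energy in electronic energy between the reactant and the product, each at its lowest located minimum at ωB97M-V/def2-TZVP//B3LYP-D3(BJ)/def2-SVP in the gas phase for the 4-fluorophenyl member, 4.2 kcal/mol, and that for the tert-butyl member, 4.0 kcal/mol, are about the same.

What charge sits on C3, the atom that gives silicon up? The charge on C3 at the transition state of the tert-butyl member, -0.47 e, is more negative than that at the transition state of the 4-fluorophenyl member, -0.42 e.

Does the barrier go along with the charge on C3 at the transition state?

In this pair the lower barrier in electronic energy above the reactant at its lowest located minimum at ωB97M-V/def2-TZVP//B3LYP-D3(BJ)/def2-SVP in the gas phase goes with the less negative charge on C3 at the transition state.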